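`CS[C:2](=[S:1])[O:8][c:9]1ccccc1OC(C)C`

Look at the atoms around C2 and C9 in `CS[C:2](=[S:1])[O:8][c:9]1ccccc1OC(C)C>>CS[C:2]([S:1][c:9]1ccccc1OC(C)C)=[O:8]`. On the left, C2 carries a methylthio group, a double bond to S1 and a single bond to O8. O8 links C2 to C9, a carbon of a benzene ring, and the ring carbon next to C9 carries an isopropoxy group.

Comparing the two sides, C9-S1 forms and C9-O8 breaks. O8-C2 rises to a double bond, and C2-S1 drops to a single bond. The methylthio and isopropoxy groups stay where they are.

The step drawn here, read from left to right, is a 1,3 shift of an aryl group from oxygen to sulfur in O-aryl thiono compounds.

How high is the saddle point between the two ends? And when that height is quoted, which number is meant? How far does it move with the kind of energy, with the level and with the medium?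

The setting, unless another is named: electronic energy, ωB97M-V/def2-TZVP//B3LYP-D3(BJ)/def2-SVP, the gas phase, with a barrier measured from the reactant at its lowest located minimum.

The calculation finds a barrier that comes to 43.5 kcal/mol above the reactant at its lowest located minimum, in electronic energy at ωB97M-V/def2-TZVP//B3LYP-D3(BJ)/def2-SVP in the gas phase.

What happens when the bare electronic energy gives way to other kinds of energy? Zero-point energy is the next term, and with it the saddle point has a barrier that comes to 41.6 kcal/mol above the reactant at its lowest located minimum, in electronic energy with zero-point energy at ωB97M-V/def2-TZVP//B3LYP-D3(BJ)/def2-SVP in the gas phase.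

The enthalpy of activation is the enthalpy of the saddle point minus that of the reactant, with zero-point and thermal motion included. For this step, enthalpy gives a barrier that comes to 41.7 kcal/mol above the reactant at its lowest located minimum, in enthalpy at ωB97M-V/def2-TZVP//B3LYP-D3(BJ)/def2-SVP in the gas phase.

Free energy comes next, with a barrier that comes to 41.5 kcal/mol above the reactant at its lowest located minimum, in free energy (harmonic, 1 atm) at ωB97M-V/def2-TZVP//B3LYP-D3(BJ)/def2-SVP in the gas phase. Treating the low modes after Grimme gives a barrier that comes to 41.4 kcal/mol above the reactant at its lowest located minimum, in free energy (low modes after Grimme, 1 atm) at ωB97M-V/def2-TZVP//B3LYP-D3(BJ)/def2-SVP in the gas phase.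

The standard state is the remaining choice. The harmonic treatment then has a barrier that comes to 41.5 kcal/mol above the reactant at its lowest located minimum, in free energy (harmonic, 1 M) at ωB97M-V/def2-TZVP//B3LYP-D3(BJ)/def2-SVP in the gas phase. With the low modes after Grimme, the saddle point has a barrier that comes to 41.4 kcal/mol above the reactant at its lowest located minimum, in free energy (low modes after Grimme, 1 M) at ωB97M-V/def2-TZVP//B3LYP-D3(BJ)/def2-SVP in the gas phase.

The geometry's own level offers the same comparison. There, the barrier, counted from the reactant at its lowest located minimum, falls by 1.8 kcal/mol when enthalpy takes the place of electronic energy at B3LYP-D3(BJ)/def2-SVP in the gas phase. Likewise, the barrier, counted from the reactant at its lowest located minimum, falls by 2.1 kcal/mol when free energy (low modes after Grimme, 1 M) takes the place of electronic energy at B3LYP-D3(BJ)/def2-SVP in the gas phase.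

Which value does the electronic barrier take under other functionals? Keeping the structures of the saddle point and of the minima on both sides as B3LYP-D3(BJ)/def2-SVP gave them, the barrier in electronic energy above the reactant at its lowest located minimum in the gas phase is 42.8 kcal/mol at B3LYP-D3(BJ)/def2-SVP, 46.0 kcal/mol at M06-2X/6-311+G(d,p), 46.3 kcal/mol at M06-2X/def2-TZVP, 44.1 kcal/mol at ωB97X-D/def2-TZVP and 43.5 kcal/mol at ωB97M-V/def2-TZVP.

How does each stand against the level of the geometries? The first comparison is with one basis set: with B3LYP-D3(BJ)/def2-SVP as the reference, M06-2X/6-311+G(d,p)//B3LYP-D3(BJ)/def2-SVP gives a barrier, counted from the reactant at its lowest located minimum, that is 3.2 kcal/mol higher, in electronic energy in the gas phase. Next, with B3LYP-D3(BJ)/def2-SVP as the reference, M06-2X/def2-TZVP//B3LYP-D3(BJ)/def2-SVP gives a barrier, counted from the reactant at its lowest located minimum, that is 3.5 kcal/mol higher, in electronic energy in the gas phase. The last comparison is this one: with B3LYP-D3(BJ)/def2-SVP as the reference, ωB97X-D/def2-TZVP//B3LYP-D3(BJ)/def2-SVP gives a barrier, counted from the reactant at its lowest located minimum, that is 1.3 kcal/mol higher, in electronic energy in the gas phase.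

What does a surrounding continuum do to the saddle point? Going from the gas phase to a conductor-like polarizable continuum model of acetonitrile at B3LYP-D3(BJ)/def2-SVP, in electronic energy, moves the barrier, counted from the reactant at its lowest located minimum, by 0.1 kcal/mol: the two values count as about the same. With a second model of the same solvent, going from the gas phase to the SMD (solvation model based on density) continuum model of acetonitrile at B3LYP-D3(BJ)/def2-SVP, in electronic energy, moves the barrier, counted from the reactant at its lowest located minimum, by 0.4 kcal/mol: the two values count as about the same. The other solvent comes next: going from the gas phase to a conductor-like polarizable continuum model of toluene at B3LYP-D3(BJ)/def2-SVP, in electronic energy, moves the barrier, counted from the reactant at its lowest located minimum, by 0.0 kcal/mol: the two values count as about the same. In its second model, going from the gas phase to the SMD (solvation model based on density) continuum model of toluene at B3LYP-D3(BJ)/def2-SVP, in electronic energy, moves the barrier, counted from the reactant at its lowest located minimum, by 0.2 kcal/mol: the two values count as about the same.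

Where does the step lead?

The step shows a reaction energy of -13.6 kcal/mol between the minima at the two ends of the path, in electronic energy at B3LYP-D3(BJ)/def2-SVP in the gas phase.

The step ends with a reaction energy of -15.5 kcal/mol between the minima at the two ends of the path, in electronic energy at ωB97M-V/def2-TZVP//B3LYP-D3(BJ)/def2-SVP in the gas phase.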